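Which bonds have to be made and broken in `CC(=O)O/[CH:7]=[CH:4]/[CH:1]=[CH2:3].C[C:9](c1ccco1)=[S:2]>>CC(=O)O[C@H:7]1[CH:4]=[CH:1][CH2:3][C@:9](C)(c2ccco2)[S:2]1`, and what barrier should I allow for on a step like it?

As drawn, from left to right, this step is a hetero-Diels-Alder reaction of a diene with a thiocarbonyl compound.

Two new bonds have to be made: C3-C9 forms between the two molecules, and C7-S2 forms at the other end of the diene. The existing bonds change along with them. C9-S2 drops to a single bond, and in the diene C3-C1 and C4-C7 each drop to a single bond, while C1-C4 rises to a double bond.

Now look at what these atoms carry. The diene `[CH2:3]=[CH:1]/[CH:4]=[CH:7]/OC(C)=O` is a chain of four carbons in the order C3, C1, C4, C7. C3 is a methylene end, and C1 and C4 carry one hydrogen each. C7 carries one hydrogen and the oxygen of an acetate ester. The thiocarbonyl compound `C[C:9](=[S:2])c1ccco1` has C9 double-bonded to S2, and C9 also carries a methyl group and a furan ring, attached through the ring carbon next to the furan oxygen.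

The product `CC(=O)O[C@H:7]1[CH:4]=[CH:1][CH2:3][C@:9](C)(c2ccco2)[S:2]1` has a new six-membered ring of one sulfur and five carbons, and its one double bond is C1-C4. C7 now bears S2 beside its hydrogen and the ester oxygen, and C9 bears C3, S2, the methyl group and the furan ring. Both are stereocentres as drawn.

On geometries from B3LYP-D3(BJ)/def2-SVP throughout: electronic energies in the gas phase, with barriers from the separated molecules.

The barrier of this step: 7.5 kcal/mol at B3LYP-D3(BJ)/def2-SVP; 11.6 kcal/mol at B3LYP-D3(BJ)/def2-TZVP; the move, +4.1 kcal/mol.

Eight of ten of the 148 steps of its class computed alike show a move between +2.6 kcal/mol and +4.5 kcal/mol, with a median of +3.6 kcal/mol: this step lies inside that span.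

What to allow for on a next step of this class computed alike: 1.0 kcal/mol around the barrier at B3LYP-D3(BJ)/def2-SVP with the class's median added, as in eight of ten or more of these steps.

The bare distance between this step's two barriers is 4.1 kcal/mol; the sum with the median is 11.1 kcal/mol, 0.5 kcal/mol the distance left: within the allowance.

This step is one of the 148 steps counted.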